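All four paths start from the same two molecules, the diene `F/[CH:4]=[CH:6]/[CH:9]=[CH2:5]` and the aldehyde `Fc1cc(F)cc([CH:7]=[O:8])c1`. The chain of the diene runs from C4 through C6 and C9 to C5: C4 carries the fluorine, and C5 is the methylene end. In the aldehyde, C7 carries the difluorophenyl ring and is double-bonded to O8. On every path the carbon-oxygen double bond adds across the two ends of the diene, and the reacting atoms form a ring of six atoms: C4, C6, C9, C5, O8 and C7. Two bonds form. C6-C9 rises to a double bond. C4-C6 drops to a single bond, C9-C5 drops to a single bond, and C7-O8 drops to a single bond as well. Each product holds a six-membered ring with one oxygen atom in it and one carbon-carbon double bond.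

The fork lies in which end of the diene meets which end of the aldehyde group. The ortho pairing, drawn for its endo path as `F/[CH:4]=[CH:6]/[CH:9]=[CH2:5].Fc1cc(F)cc([CH:7]=[O:8])c1>>Fc1cc(F)cc([C@H:7]2[C@@H:4](F)[CH:6]=[CH:9][CH2:5][O:8]2)c1`, forms C4-C7 and C5-O8: the carbon with the fluorine binds the carbon with the ring, and the methylene end binds the oxygen. The meta pairing, drawn for its endo path as `F/[CH:4]=[CH:6]/[CH:9]=[CH2:5].Fc1cc(F)cc([CH:7]=[O:8])c1>>Fc1cc(F)cc([C@H:7]2[CH2:5][CH:9]=[CH:6][C@@H:4](F)[O:8]2)c1`, forms C5-C7 and C4-O8: the methylene end binds the carbon with the ring, and the fluorine and the oxygen end up on one carbon. Each pairing goes by two names, endo and exo, with the same new bonds and a different configuration in the product. The endo ortho path leads to `Fc1cc(F)cc([C@@H]2OCC=C[C@@H]2F)c1`, the exo ortho path to `Fc1cc(F)cc([C@H]2OCC=C[C@@H]2F)c1`, the endo meta path to `Fc1cc(F)cc([C@H]2CC=C[C@@H](F)O2)c1` and the exo meta path to `Fc1cc(F)cc([C@H]2CC=C[C@H](F)O2)c1`.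

Three questions stay open. How long are the new bonds at each saddle point? What barrier does each path have? And does the reaction energy of a path go with its barrier?

For the saddle points, the bond orders are of Wiberg's kind, in the IAO basis, at B3LYP-D3(BJ)/def2-SVP. Start with the ortho pairing: the optimised structure shows C4-C7 at 2.09 Å and C5-O8 at 1.94 Å at the transition state of the endo ortho path. C4-C7 stands at 43% of its change in bond order, and C5-O8 stands at 44% of its change in bond order. The exo form of this pairing shows C4-C7 at 2.14 Å and C5-O8 at 1.93 Å at the transition state of the exo ortho path. C4-C7 stands at 42% of its change in bond order, and C5-O8 stands at 44% of its change in bond order.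

The meta pairing has its own two new bonds. Its endo saddle point shows C5-C7 at 2.09 Å and C4-O8 at 1.97 Å at the transition state of the endo meta path. C5-C7 stands at 45% of its change in bond order, and C4-O8 stands at 35% of its change in bond order. Its exo saddle point shows C5-C7 at 2.13 Å and C4-O8 at 1.96 Å at the transition state of the exo meta path. C5-C7 stands at 43% of its change in bond order, and C4-O8 stands at 36% of its change in bond order.

With the four structures in place, the next question is the height of each barrier. Unless something else is named, barriers are counted from the separated molecules and given in electronic energy, in the gas phase, at ωB97M-V/def2-TZVP//B3LYP-D3(BJ)/def2-SVP. In the calculation the four paths line up, in rising order of the barrier in electronic energy above the separated molecules at ωB97M-V/def2-TZVP//B3LYP-D3(BJ)/def2-SVP in the gas phase: the endo meta path, 20.5 kcal/mol; the exo meta path, 22.4 kcal/mol; the endo ortho path, 24.5 kcal/mol; the exo ortho path, 26.6 kcal/mol.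

What stands between the two meta paths, which share their new bonds? The endo meta path is favoured over the exo meta path, of the paths computed. For the gap between these two, the barrier in electronic energy above the separated molecules at ωB97M-V/def2-TZVP//B3LYP-D3(BJ)/def2-SVP in the gas phase of the exo meta path lies 1.9 kcal/mol above that of the endo meta path. Across the fork, with the endo name kept, the barrier in electronic energy above the separated molecules at ωB97M-V/def2-TZVP//B3LYP-D3(BJ)/def2-SVP in the gas phase of the endo meta path lies 4.0 kcal/mol below that of the endo ortho path. One more pair joins opposite names on both counts: the barrier in electronic energy above the separated molecules at ωB97M-V/def2-TZVP//B3LYP-D3(BJ)/def2-SVP in the gas phase of the exo ortho path lies 6.1 kcal/mol above that of the endo meta path.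

What sets the saddle points apart? On the ortho pairing, do the two new bonds stand apart? At the transition state of the endo ortho path, C5-O8 and C4-C7 are about equally far along, and at the transition state of the exo ortho path, C5-O8 and C4-C7 are about equally far along. And where on its way does each saddle point stand? The transition state of the endo ortho path is central, and the transition state of the exo ortho path is central. For the meta pairing, the transition state of the endo meta path is central, and the transition state of the exo meta path is early.

There remain the products on the far side of each saddle point. For the four reactions the calculation has, in rising order of the reaction energy in electronic energy between the separate, relaxed molecules of the two sides at ωB97M-V/def2-TZVP//B3LYP-D3(BJ)/def2-SVP in the gas phase: the exo meta path, -34.3 kcal/mol; the endo meta path, -30.1 kcal/mol; the exo ortho path, -25.8 kcal/mol, and the endo ortho path, -24.9 kcal/mol, about the same. Does the reaction energy go along with the barrier here?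

Among the four paths, in four of the five pairs that differ in both, the lower barrier in electronic energy above the separated molecules at ωB97M-V/def2-TZVP//B3LYP-D3(BJ)/def2-SVP in the gas phase goes with the lower reaction energy between the separate, relaxed molecules of the two sides, in the other one with the higher; in one further pair the barrier differs though the reaction energy does not.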